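What has to be made and what has to be broken in `Fc1cccc([C:5]#[N+:7][O-:2])c1.C[C:6]#[CH:3]>>C[c:6]1[c:5](-c2cccc(F)c2)[n:7][o:2][cH:3]1`? Two bonds form, C5-C6 and O2-C3, and none breaks as drawn. The step drawn here, read from left to right, is a 1,3-dipolar cycloaddition of a nitrile oxide to an alkyne.

Before trusting any energy, check what the structures themselves say. On the left, C5 carries the fluorophenyl ring and a triple bond to N7; N7 bears a formal positive charge, and O2, bound to N7, bears a formal negative one. In the alkyne, C6 carries the methyl group and C3 the hydrogen. So C5 meets the methyl-bearing carbon, and O2 meets the hydrogen-bearing carbon. On the right stands a ring of five atoms, O2, N7, C5, C6 and C3, with no formal charges. C5-N7, N7-O2 and C6-C3 remain links of that ring.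

What has to be known about the path between the two sides? At the saddle point the reacting atoms form a ring of five atoms. That saddle point and the minima on both sides were optimised at B3LYP-D3(BJ)/def2-SVP, and each other level here is a single point on those geometries. How high is the barrier? And how far does its number depend on the level at which the energy is taken? A barrier is of use to a sceptic only with its level attached. For the energies of this step, here the level is B3LYP-D3(BJ)/def2-SVP in the gas phase, energies are told in electronic energy and a barrier is measured from the separated molecules, save where something else is named.

Start with what a change of level alone does, and take the single points one by one. Going from B3LYP-D3(BJ)/def2-SVP to B3LYP/6-31G(d)//B3LYP-D3(BJ)/def2-SVP, in electronic energy in the gas phase, raises the barrier, counted from the separated molecules, by 4.5 kcal/mol. A second functional enters next: going from B3LYP-D3(BJ)/def2-SVP to M06-2X/6-311+G(d,p)//B3LYP-D3(BJ)/def2-SVP, in electronic energy in the gas phase, raises the barrier, counted from the separated molecules, by 5.0 kcal/mol. With another basis set, going from B3LYP-D3(BJ)/def2-SVP to M06-2X/def2-TZVP//B3LYP-D3(BJ)/def2-SVP, in electronic energy in the gas phase, raises the barrier, counted from the separated molecules, by 7.1 kcal/mol.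

A shift is only a difference, so the heights themselves still have to be known. The reference for all three shifts is a 13.2 kcal/mol barrier above the separated molecules, in electronic energy at B3LYP-D3(BJ)/def2-SVP in the gas phase. The first single point gives a 17.7 kcal/mol barrier above the separated molecules, in electronic energy at B3LYP/6-31G(d)//B3LYP-D3(BJ)/def2-SVP in the gas phase. The second comes to an 18.2 kcal/mol barrier above the separated molecules, in electronic energy at M06-2X/6-311+G(d,p)//B3LYP-D3(BJ)/def2-SVP in the gas phase. The third brings a 20.3 kcal/mol barrier above the separated molecules, in electronic energy at M06-2X/def2-TZVP//B3LYP-D3(BJ)/def2-SVP in the gas phase.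

One question remains: what separates the two reactants from the finished ring? The calculation assigns the step a -78.4 kcal/mol reaction energy between the separate, relaxed molecules of the two sides, in electronic energy at B3LYP-D3(BJ)/def2-SVP in the gas phase. The first single point has a -75.8 kcal/mol reaction energy between the separate, relaxed molecules of the two sides, in electronic energy at B3LYP/6-31G(d)//B3LYP-D3(BJ)/def2-SVP in the gas phase. The second has a -78.6 kcal/mol reaction energy between the separate, relaxed molecules of the two sides, in electronic energy at M06-2X/6-311+G(d,p)//B3LYP-D3(BJ)/def2-SVP in the gas phase. The third closes the account with a -77.0 kcal/mol reaction energy between the separate, relaxed molecules of the two sides, in electronic energy at M06-2X/def2-TZVP//B3LYP-D3(BJ)/def2-SVP in the gas phase.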